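At the reactant end of the path two separate molecules lie side by side, and every bond is still as drawn. The first partner is `Cl[C:9]#[N+:8][O-:6]`. It is a chain of three reacting atoms: C9 carries the chlorine and is drawn with a triple bond to N8, N8 bears the formal positive charge, and the terminal O6 bears the formal negative charge. The second partner is `CC(=O)O[CH:5]=[C:1](C)C`. Its double bond C5-C1 joins two unlike ends: C5 holds one hydrogen and the oxygen of the acetate group, while C1 holds two methyl groups. The product is `CC(=O)O[C@H:5]1[C:9](Cl)=[N:8][O:6][C:1]1(C)C`, a ring of five atoms as drawn, made up of C5, C9, N8, O6 and C1.

A comparison of the drawn structures lists what has to happen. Two bonds form: C9-C5 is a new bond between carbon atoms, and O6-C1 is a new bond between oxygen and the carbon that bears the two methyl groups. The bond C9-N8 drops to a double bond, and C5-C1 drops to a single bond. At the transition state the reacting atoms form a ring of five atoms. The chlorine stays on C9 and the acetate group stays on C5, which becomes a stereocentre in the product.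

Several questions remain open. Does the ring close in one passage, or does the path halt on the way? Where on the path does the transition state lie? How high is the barrier? How far has each of the two new bonds come at a given point?

Two conventions are needed in order to follow the path. For the energies, unless something else is named, an energy here is an electronic energy at B3LYP-D3(BJ)/def2-SVP in the gas phase, and a barrier is counted from the complex of the two partners. For the bonding, the charges are IAO charges and the bond orders are of Wiberg's kind, in the IAO basis.

As to the course of the ring closure, the path has a single stage. The place to begin looking is near the start of the stretch, where the distances from C9 to C5 and from O6 to C1 tell where the two partners stand relative to each other: 4% into the stretch of the path in which the bonds change, the electronic energy at B3LYP-D3(BJ)/def2-SVP in the gas phase stands at 9.9 kcal/mol above the complex of the two partners; C9-C5 is 2.52 Å long (bond order 0.07), O6-C1 is 2.62 Å long (0.05).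

The next thing to locate is the top of the profile. In the calculation the transition state comes at 24% of the stretch of the path in which the bonds change, and judged by how far the bond changes have come, the transition state is early. The climb to this point comes out as a 13.1 kcal/mol barrier in electronic energy above the complex of the two partners at B3LYP-D3(BJ)/def2-SVP in the gas phase. On the same geometries the second method yields a 16.1 kcal/mol barrier in electronic energy above the complex of the two partners at ωB97M-V/def2-TZVP//B3LYP-D3(BJ)/def2-SVP in the gas phase.

How do the two new bonds develop beyond the saddle point? For the bond between carbon atoms, C9-C5 reaches half of its change at 41% of the stretch of the path in which the bonds change. For the bond from oxygen to carbon, O6-C1 reaches half of its change at 52% of that stretch.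

What remains to inspect is the product side of the path, where the two closing contacts of the ring can be read again in length and in bond order, beside the energy of the system: 73% into the stretch of the path in which the bonds change, the electronic energy at B3LYP-D3(BJ)/def2-SVP in the gas phase stands at 16.4 kcal/mol below the complex of the two partners; C9-C5 is 1.67 Å long (bond order 0.87), O6-C1 is 1.97 Å long (0.61).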